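`[O:6]=[C:4](CC1(CC(=O)O)CCCC1)[NH:2][c:5]1cncc[c:1]1OC`

Both sides of this step carry the same bonds, the same pyridine ring with its methoxy group on C1, and the same cyclopentane ring with its acid arm: `[O:6]=[C:4](CC1(CC(=O)O)CCCC1)[NH:2][c:5]1cncc[c:1]1OC`. We read the moving part off the drawing: C4-N2, the bond joining the carbonyl carbon to the nitrogen that hangs from C5. No bond forms or breaks: this is a rotation about the bond from carbon to nitrogen of an N-aryl amide. In the starting form C5 stands on the side of O6, and in the final form H2 does. Behind coordinates and energies stands a neural network potential named OrbMol v2.

The forecaster read the starting form as an ordinary secondary amide whose ring could lie in the amide plane, keeping its conjugation, a contact between O6 and the acidic ring hydrogen beside the pyridine nitrogen, and a contact from H2 to the methoxy oxygen. The forecaster reasoned that this methoxy contact and the electron-poor ring stabilised the start beyond a plain anilide. In the final form the ring faced the bulky methylene group, and the forecaster judged that it had to twist out of plane, giving up both the contact and the conjugation and leaving that form well above the start. The pendant acid could reach O6 in either form, and the forecaster assumed that it did not change the picture much. For the barrier, the forecaster began with the cost of breaking the nitrogen's donation into the carbonyl, trimmed it for the aryl group's competition and added back the lost methoxy contact. At the saddle point the forecaster pictured a pyramidal nitrogen and an essentially single C4-N2 bond.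

Numbers mean gas-phase electronic energy, counted from the first minimum, unless said otherwise. We write on the board a climb of 13.1 kcal/mol in electronic energy to the saddle point. The barrier is that of one starting conformer. Next to it go a free energy barrier of 13.9 kcal/mol at 298 K (low modes after Grimme) and a return barrier of 14.9 kcal/mol in electronic energy. The guess for the barrier in electronic energy, 18.0 kcal/mol, lay 4.9 kcal/mol too high. The second minimum sits 1.8 kcal/mol below the first in electronic energy. The free energy of the step at 298 K comes to -1.1 kcal/mol. On end minus start in electronic energy the forecaster offered 5.0 kcal/mol, which is 6.8 kcal/mol too high. The potential approximates ωB97M-V with def2-TZVPD.

We turn from energies to atoms and trace the two groups on N2 as the carbonyl plane sweeps past them. At the top of the barrier both groups on N2 lean toward O6, one on each face of the carbonyl plane. At the top of the barrier the torsion angle O6-C4-N2-H2 comes to 43°; it is about -175° in the starting form and about -5° in the final form. In the starting form the torsion O6-C4-N2-C5 is about -10°, at the top of the barrier -80°, in the final form about -165°. Now we put the chalk on the moving bond itself. C4-N2 measures 1.45 Å at the top of the barrier, against 1.37 Å in the starting form and 1.37 Å in the final form. The guess of 1.44 Å for the axis at the transition state ended up 0.01 Å too short. The total of the bond angles around N2 moves from 359° through about 335° at the top of the barrier to 357°. C4-O6 passes from 1.21 Å through 1.20 Å at the top of the barrier to 1.22 Å. We keep one eye on the ring, which hangs from N2 through C5. C5-N2 turns as well on the way, and at the top of the barrier the departure from flat about C5-N2 comes to about 40°; it is about 65° in the starting form and about 65° in the final form. One boundary stays on the board as we finish. Only one of the two paths over the top was computed.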